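`[H]/N=[C:4](\[CH:9]=[CH:7]/C)[N:5](C)O`

In this reaction one bond forms and none breaks: N5-C7 forms, joining the nitrogen that bears a methyl and a hydroxy group to the far end of the propenyl double bond. Which other reactions change the same bonds, and what do their barriers tell about this one before its own is looked at?

The reactant is `[H]/N=[C:4](\[CH:9]=[CH:7]/C)[N:5](C)O`. Its atoms N5, C4, C9 and C7 stand in a row: N5 is attached to the imine carbon C4, C4 to C9, and C9 is drawn with a double bond to C7, which carries a methyl group. The product is `[H]/N=[C:4]1\[CH-:9][C@@H:7](C)[N@@+:5]1(C)O`. Here N5 and C7 are joined, so a four-membered ring has closed. As drawn, N5 now has four substituents and a positive formal charge, C9 bears the negative formal charge, and C9-C7 drops to a single bond. The whole change reads `[H]/N=[C:4](\[CH:9]=[CH:7]/C)[N:5](C)O>>[H]/N=[C:4]1\[CH-:9][C@@H:7](C)[N@@+:5]1(C)O`. At the saddle point the reacting atoms form a ring of four atoms. In a word on how far the path has come there, for which the bond orders are of Wiberg's kind, in the IAO basis, at B3LYP-D3(BJ)/def2-SVP, the transition state is central.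

What do the members share?

The members of the class share this much: N5-C7 forms, and C9-C7 and C4-C9 and N5-C4 change their computed bond order (though C4-C9 and N5-C4 are drawn here as single bonds on both sides), from one reactant molecule, in the RGD1 data set, computed anew at B3LYP-D3(BJ)/def2-SVP. Nothing else is shared by rule. The numbers of the class are counted over 33 of the reactions of this class from the RGD1 data set that we have computed anew, drawn by lot, each with a path of our own that joins its two ends.

The lengths come before the energies. How far apart are the two atoms of the new bond at the saddle points of these reactions? The spread runs from a 10th-percentile N5-C7 length of 1.74 Å at the transition states of the class to a 90th-percentile N5-C7 length of 1.94 Å. From the other members a length can be put forward for the present case, and the class card's estimate of 1.84 Å for N5-C7 at the transition state, made without this reaction, came out 0.10 Å too short. The optimised saddle point of this reaction itself has an N5-C7 distance of 1.94 Å at the transition state.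

Now the energies, where energies are given in electronic energy at ωB97M-V/def2-TZVP//B3LYP-D3(BJ)/def2-SVP in the gas phase, unless something else is named, and a barrier is counted from the minimum at the reactant end of the path. How high do barriers of this class lie? The anchor is a median barrier of the class of 62.9 kcal/mol in electronic energy above the minimum at the reactant end of the path. Toward the upper end of the distribution stands a 90th-percentile barrier of the class of 87.7 kcal/mol. The products of these reactions are reached at a median reaction energy of the class of 52.7 kcal/mol in electronic energy.

How well does a median serve as a forecast for a single member? A test within the class itself yields a mean absolute error of 12.5 kcal/mol for the card's own estimate of the barrier in electronic energy (the median of the other members), each member left out in turn. By the same count, for 9% of the members the left-out estimate lies within two kcal/mol of the calculated barrier. The median is a median and is not this reaction's barrier. The figure carried over to the present case is a forecast, and it is not a calculation of this reaction.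

For this reaction, the class card's estimate of 64.0 kcal/mol for the barrier in electronic energy above the minimum at the reactant end of the path at ωB97M-V/def2-TZVP//B3LYP-D3(BJ)/def2-SVP in the gas phase, made without this reaction, came out 10.8 kcal/mol too high. What, then, does the path of this reaction itself show between its two minima? The ring-closed product lies at a reaction energy of 36.3 kcal/mol in electronic energy between the minima at the two ends of the path at ωB97M-V/def2-TZVP//B3LYP-D3(BJ)/def2-SVP in the gas phase. For the closure of N5-C7 the calculation finds a barrier of 53.2 kcal/mol in electronic energy above the minimum at the reactant end of the path at ωB97M-V/def2-TZVP//B3LYP-D3(BJ)/def2-SVP in the gas phase.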